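Question: how high is the barrier of the exo cycloaddition of `ClC1=CCC=C1` to `C=CC#N`, and what does that figure depend on?

Start from the drawn structures. In `Cl[C:2]1=[CH:5]C[CH:7]=[CH:3]1` the chlorine sits on C2, an inner carbon of the diene, next to the terminus C5. The other terminus, C7, is joined to C5 through the ring's methylene carbon. In `N#C[CH:8]=[CH2:9]` the cyano group sits on C8, and C9 is a plain methylene end. C5-C8 forms and C7-C9 forms, C2-C3 rises to a double bond, and C2-C5, C3-C7 and C8-C9 drop to single bonds. The reacting atoms make a ring of six at the exo transition state, and the product is `N#C[C@@H]1C[C@H]2C=C(Cl)[C@@H]1C2`.

The forecaster reasoned that a diene locked into a five-membered ring should react readily. It reasoned that the cyano group would pull electron density out of the alkene, which should ease the climb against a bare alkene. For the reaction energy the forecaster expected a strong gain from turning two pi bonds into two sigma bonds, and it thought that the bicyclic skeleton and the lost conjugation of the cyano group would take some of it back.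

A convention comes before any energy: what follows is electronic energy at ωB97M-V/def2-TZVP on geometries from B3LYP-D3(BJ)/def2-SVP in the gas phase wherever nothing else is named, with each barrier counted from the separated molecules. By that convention the calculation gives a barrier of 14.2 kcal/mol in electronic energy above the separated molecules at ωB97M-V/def2-TZVP//B3LYP-D3(BJ)/def2-SVP in the gas phase. On this climb, the blind forecast of 17.5 kcal/mol for the barrier in electronic energy above the separated molecules at ωB97M-V/def2-TZVP//B3LYP-D3(BJ)/def2-SVP in the gas phase was 3.3 kcal/mol too high. The two sides of the equation are separated by a reaction energy in electronic energy between the separate, relaxed molecules of the two sides at ωB97M-V/def2-TZVP//B3LYP-D3(BJ)/def2-SVP in the gas phase that comes to -32.1 kcal/mol. The blind forecast of -33.0 kcal/mol for the reaction energy in electronic energy between the separate, relaxed molecules of the two sides at ωB97M-V/def2-TZVP//B3LYP-D3(BJ)/def2-SVP in the gas phase was 0.9 kcal/mol too low, which counts as a hit.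

Now the kind of energy. With the vibrations at rest included, the same saddle point has a barrier of 16.3 kcal/mol in electronic energy with zero-point energy above the separated molecules at ωB97M-V/def2-TZVP//B3LYP-D3(BJ)/def2-SVP in the gas phase. The enthalpy of activation is the difference in enthalpy, meaning electronic energy plus zero-point and thermal terms, between the transition state and the chosen starting point. Here it appears as a barrier of 15.5 kcal/mol in enthalpy above the separated molecules at ωB97M-V/def2-TZVP//B3LYP-D3(BJ)/def2-SVP in the gas phase. The next kind is the free energy, with a barrier of 29.2 kcal/mol in free energy (harmonic, 1 atm) above the separated molecules at ωB97M-V/def2-TZVP//B3LYP-D3(BJ)/def2-SVP in the gas phase. Treating the low modes differently leads to a barrier of 29.5 kcal/mol in free energy (low modes after Grimme, 1 atm) above the separated molecules at ωB97M-V/def2-TZVP//B3LYP-D3(BJ)/def2-SVP in the gas phase. Changing the standard state of the harmonic value leaves a barrier of 27.3 kcal/mol in free energy (harmonic, 1 M) above the separated molecules at ωB97M-V/def2-TZVP//B3LYP-D3(BJ)/def2-SVP in the gas phase.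

Finally the starting point of the count. The two partners form a complex ahead of the saddle point, and from there the computed climb is a barrier of 19.3 kcal/mol in electronic energy above the complex of the two partners at ωB97M-V/def2-TZVP//B3LYP-D3(BJ)/def2-SVP in the gas phase.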